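`CC(C)c1cccc(-[n:6]2[n:3][n:9][c:1](C)[n:8]2)c1`

An aryl group sits on N6 and a methyl group sits on C1 in the reactant as drawn: `CC(C)c1cccc(-[n:6]2[n:3][n:9][c:1](C)[n:8]2)c1>>CC(C)c1cccc([N-:6][N+:8]#[C:1]C)c1.[N:9]#[N:3]`. As drawn, from left to right, this step is a loss of dinitrogen from a 2,5-disubstituted tetrazole to a nitrile imine.

What is the reactant? It is a tetrazole, a ring of four nitrogens and one carbon. Going round the ring, the atoms run N6, N3, N9, C1, N8 and back to N6. N6 carries a benzene ring, and an isopropyl group stands meta to N6 on that benzene ring. C1 carries the methyl group. N3, N9 and N8 carry no substituent. N8 stands between N6 and C1, and N9 stands between N3 and C1.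

Which bonds break? Two do, C1-N9 and N6-N3, and both belong to the tetrazole ring. Once both are broken, the ring is open and the molecule has come apart into two pieces. One piece holds N3 and N9. The other holds N6, N8 and C1, along with the aryl and methyl groups.

What does the smaller product look like? It is dinitrogen, with N3 and N9 joined by a triple bond.

What is new in the larger product? It is an open chain running from the aryl group through N6 and N8 to C1, which ends in the methyl group. C1 and N8 are joined by a triple bond. N8 bears a positive formal charge and N6 bears a negative formal charge, so the nitrile imine is neutral overall.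

Gas phase, electronic energies, barriers from the minimum at the reactant end of the path; the geometries come from B3LYP-D3(BJ)/def2-SVP. -3.4 kcal/mol: by so much this step's barrier moves from B3LYP-D3(BJ)/def2-SVP, 39.6 kcal/mol, to B3LYP-D3(BJ)/def2-TZVP, 36.2 kcal/mol. Its class, 55 steps computed alike, has a median of -3.4 kcal/mol for that change, with eight of ten from -3.7 kcal/mol to -3.3 kcal/mol: this step lies inside that span. The barrier at B3LYP-D3(BJ)/def2-SVP with the class's median added came within 0.3 kcal/mol of the barrier at B3LYP-D3(BJ)/def2-TZVP in eight of ten or more of these steps: allow for as much on a next step of the class. For this step too the sum came within the allowance: 36.2 kcal/mol, 0.0 kcal/mol from its barrier at B3LYP-D3(BJ)/def2-TZVP; with nothing added the two barriers lie 3.4 kcal/mol apart; this step is itself among the 55 steps counted.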